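Which bonds have to be made and broken in `C[C:2]1=[CH:4][C:9](=O)[C@:7]1(C)c1ccoc1>>C/[C:2]([CH:4]=[C:9]=O)=[C:7](/C)c1ccoc1`?

As drawn, from left to right, this step is an electrocyclic ring opening of a cyclobutenone to a vinylketene.

C9-C7 is the one bond that breaks. No pair of atoms that stood apart in the reactant becomes bonded in the product. The other changes are changes of bond order between atoms already joined: C9-C4 rises to a double bond, C2-C7 rises to a double bond, and C4-C2 drops to a single bond.

What sits at these atoms in the reactant? C2, C4, C9 and C7 make up a four-membered ring, and its one carbon-carbon double bond lies between C2 and C4. C2 carries a methyl group, and C4 carries one hydrogen. C9 is the ring's carbonyl carbon, double-bonded to its oxygen. C7 is the saturated ring atom and a stereocentre. Besides C2 and C9, it bears a methyl group and a furan ring, which is joined through a ring carbon that has no bond to the furan oxygen. No bond inside the furan ring changes.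

What is new in the product? The four-membered ring is gone, and the chain is open. C9 now has two double bonds, one to C4 and one to oxygen, which makes the ketene unit. The new double bond between C2 and C7 has a methyl group on each of its carbons, and these two groups stand trans as drawn. The furan ring stays on C7, and the stereocentre of the reactant is gone.

Gas phase, electronic energies, barriers from the minimum at the reactant end of the path; the geometries come from B3LYP-D3(BJ)/def2-SVP.

This step's barrier is 28.2 kcal/mol at M06-2X/def2-TZVP and 29.8 kcal/mol at ωB97M-V/def2-TZVP: it moves by +1.6 kcal/mol.

Over 91 steps of the class, computed alike, that change has a median of +0.9 kcal/mol; its middle eight tenths run from +0.6 kcal/mol to +1.5 kcal/mol: this step lies over the upper end of that span.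

The barrier at M06-2X/def2-TZVP with the class's median added came within 0.6 kcal/mol of the barrier at ωB97M-V/def2-TZVP in eight of ten or more of these steps: allow for as much on a next step of the class.

On this step itself 28.2 kcal/mol with the median added gives 29.1 kcal/mol, 0.7 kcal/mol from the 29.8 kcal/mol at ωB97M-V/def2-TZVP: outside that allowance.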